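At the reactant end of the path, before any bond has started to change, there is a single molecule, and the step as drawn runs `COC(=O)C[C@@:7]1(C(F)(F)F)[CH2:6][C:2](=O)[O:9]1>>COC(=O)C[C:7](C(F)(F)F)=[O:9].O=[C:2]=[CH2:6]`. As drawn, from left to right, this step is a [2+2] cycloreversion of a beta-lactone to a ketene and a carbonyl compound. The products are the carbonyl compound `COC(=O)CC(=O)C(F)(F)F` and the ketene `C=C=O`.

The beta-lactone holds one four-membered ring, made of three carbons and one oxygen. Going round it, the ring oxygen O9 is bonded to the carbonyl carbon C2, C2 to the methylene carbon C6, C6 to the substituted carbon C7, and C7 back to O9. C2 also carries a carbonyl oxygen outside the ring, and that oxygen stays on C2 through the step as drawn. C6 carries two hydrogens and no other substituent. C7 carries no hydrogen: besides its two ring bonds it bears a trifluoromethyl group and a methylene group, and that methylene group is joined to the carbonyl carbon of a methyl ester. The trifluoromethyl carbon is thus bonded directly to C7, while the ester group stands one carbon away from it. With four different groups attached, C7 is drawn as a stereocentre of defined configuration.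

Two bonds break. C6-C7 breaks, which opens the ring between the methylene carbon and the substituted carbon. O9-C2 breaks on the opposite side of the ring, between the ring oxygen and the carbonyl carbon. No connection between atoms forms anew: the two remaining ring bonds, C6-C2 and C7-O9, are the ones that change in order. C6-C2 rises to a double bond, and C2 ends up doubly bonded to both C6 and its carbonyl oxygen, which is the ketene. C7-O9 rises to a double bond, and C7 becomes a carbonyl carbon flanked by the trifluoromethyl group and the methylene group of the ester arm. Neither of these two groups has a bond that changes in the step, and the stereocentre at C7 is gone as drawn.

Where on the path between these two ends does the saddle point lie?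

At B3LYP-D3(BJ)/def2-SVP in the gas phase: electronic energies, counted from the minimum at the reactant end of the path; a bond's progress is the share made of its change in Wiberg bond order between the path's two ends. 55.3 kcal/mol is the barrier, +29.7 kcal/mol the reaction energy. The saddle point has C6-C7 at 1.89 Å (bond order 0.52) and O9-C2 at 2.20 Å (bond order 0.20). There the two breaking bonds have come 64% of their way on the mean; in its class, 143 steps computed alike, the median is 62% and eight of ten lie between 55% and 68%: this step lies inside that span. Cut in two at their median reaction energy, +25.4 kcal/mol, these steps part so: the less uphill half has its saddle points at a median of 57%, the other half at 65%: in this class the bonds have come less far at the saddle points of the less uphill steps; this step is of the more uphill half. Beside two other classes computed alike, from the most downhill on, each with its median reaction energy and the median of how far the bonds have come at its saddle points: a 1,3-dipolar cycloaddition of an azomethine ylide to an alkyne, 123 steps: -67.2 kcal/mol, 21%; a transfer of two hydrogens from an amine borane to a carbonyl group, 97 steps: -15.3 kcal/mol, 38%; this step's class, 143 steps: +25.4 kcal/mol, 62%. Within 7 points of the median of this step's class: there lie eight of ten or more of its steps, and so much a next step of the class has to allow for; less far the less uphill that next step is.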